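Bonds to account for in `C[N:4]1[C:6](=O)[CH2:9][C@@H:3]1c1cccc(C#N)c1>>C[N:4]=[C:6]=O.N#Cc1cccc([CH:3]=[CH2:9])c1`: C9-C6 breaks, C3-N4 breaks, C9-C3 rises to a double bond, and N4-C6 rises to a double bond.

As drawn, from left to right, this step is a [2+2] cycloreversion of a beta-lactam to an alkene and an isocyanate.

Start with the reactant, `C[N:4]1[C:6](=O)[CH2:9][C@@H:3]1c1cccc(C#N)c1`: a four-membered ring, walked as N4, C6, C9, C3 and back to N4. N4 is an amide nitrogen with a methyl group on it. C6 is the carbonyl carbon, its oxygen outside the ring. C9 is a plain methylene. C3 bears one hydrogen and a benzene ring, and that benzene ring has a cyano group meta to the point of attachment. C3 is also the one stereocentre in the drawing.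

Note that the product side has two separate molecules, with the ring atoms shared out in pairs: N4 and C6 go to one, C9 and C3 to the other. The first is `C[N:4]=[C:6]=O`, methyl isocyanate, where C6 has two neighbours, N4 and the oxygen, with a double bond to each. The second is `[CH2:9]=[CH:3]c1cccc(C#N)c1`, an alkene with C9 as its terminal methylene and the cyano-bearing benzene ring on C3. C3 is no stereocentre here.

By reaction energy is meant the difference between the separate, relaxed molecules of the two sides; only the level of the energy changes: the geometries are those of B3LYP-D3(BJ)/def2-SVP; electronic energies in the gas phase are used throughout.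

This step's reaction energy reads 17.5 kcal/mol at B3LYP-D3(BJ)/def2-SVP and 11.0 kcal/mol at B3LYP-D3(BJ)/def2-TZVP: the reaction energy shifts by -6.5 kcal/mol.

In this class, with 46 steps counted, the shift has its median at -6.6 kcal/mol; -7.4 kcal/mol to -6.4 kcal/mol holds eight of ten; this step is among those counted and lies inside that span.

For a further step in this class, the class's rule gives its reaction energy at B3LYP-D3(BJ)/def2-TZVP as the one at B3LYP-D3(BJ)/def2-SVP less 6.6 kcal/mol; the margin is 0.8 kcal/mol, as far as that span reaches from the median; such a margin covers the move from one level to the other and says nothing of the error left at the second.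

This step by the rule: 17.5 kcal/mol less 6.6 kcal/mol comes to 10.9 kcal/mol; the calculation at B3LYP-D3(BJ)/def2-TZVP has 11.0 kcal/mol, a gap of 0.1 kcal/mol, inside the margin.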